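Which bonds change in the step `[H]/N=[C:4](/C)[C@H:5](O)[C:9](O)=[O:6]>>[H]/N=[C:4](/C)[O:6]/[C:9](O)=[CH:5]/O`, and what barrier does it carry? Steps of two public data sets, computed anew, with the same pattern of forming, breaking and order-changing bonds between the same elements make up its class.

C4 is the carbon of an imine: it carries a methyl group, a double bond to a nitrogen that bears one hydrogen, and a single bond to C5. C5 carries one hydrogen and one hydroxyl group, stands between C4 and C9, and is a stereocentre as drawn. C9 is the carbon of a carboxylic acid group: it carries a hydroxyl group of its own and the double bond to O6. The chain C4, C5, C9 thus has the imine at one end and the acid at the other. Neither structure as drawn holds a ring.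

Of the two oxygens on C9, only O6 takes part; the hydroxyl group on C9 stays there with its hydrogen, the hydroxyl group on C5 stays on C5, and no hydrogen changes its place in this step. C5-C4 breaks, and C4-O6 forms, so the imine carbon leaves C5 and is bound to the oxygen that was the carbonyl oxygen of the acid. In the same step C5-C9 rises to a double bond and C9-O6 drops to a single bond. At the saddle point the reacting atoms C4, C5, C9 and O6 form a ring of four atoms. What is new in the product is an oxygen link, O6 between C4 and C9, and a carbon-carbon double bond between C9 and C5, which ends the stereocentre at C5.

On geometries from B3LYP-D3(BJ)/def2-SVP throughout: electronic energies in the gas phase, with barriers from the minimum at the reactant end of the path. This step's barrier reads 68.2 kcal/mol at B3LYP/def2-SVP and 67.9 kcal/mol at B3LYP-D3(BJ)/def2-SVP, a move by -0.3 kcal/mol. Over 241 steps of the class, computed alike, that change has a median of +0.3 kcal/mol; its middle eight tenths run from -0.4 kcal/mol to +0.7 kcal/mol: this step lies inside that span. A small median move, +0.3 kcal/mol: what counts on a next step of this class computed alike is the allowance, 0.7 kcal/mol around the barrier at B3LYP/def2-SVP with the median added: it held in eight of ten or more of these steps. This step's own sum, 68.5 kcal/mol, misses its barrier at B3LYP-D3(BJ)/def2-SVP by 0.6 kcal/mol: within the allowance; taken as it is, the barrier at B3LYP/def2-SVP misses that at B3LYP-D3(BJ)/def2-SVP by 0.3 kcal/mol; this step is itself among the 241 steps counted.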